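`COC(=O)c1ccc([C:6]([CH2:4][O:1][CH:5]=[CH2:9])=[CH2:2])cc1`

The C9-C2 bond has to form and the O1-C4 bond has to break, in the single step that turns `C=COCC(=C)c1ccc(C(=O)OC)cc1` into `C=C(CCC=O)c1ccc(C(=O)OC)cc1`. With labels on the reacting atoms, the change is `COC(=O)c1ccc([C:6]([CH2:4][O:1][CH:5]=[CH2:9])=[CH2:2])cc1>>COC(=O)c1ccc([C:6](=[CH2:4])[CH2:2][CH2:9][CH:5]=[O:1])cc1`.

The reactant is an ether, and its oxygen, O1, links two carbon units. On one side stands a vinyl unit: C5 carries one hydrogen and is double-bonded to the terminal methylene carbon C9. On the other side stands the methylene carbon C4, which is attached to C6. C6 is an alkene carbon, double-bonded to the terminal methylene carbon C2, and it also carries a benzene ring. That ring bears a methyl ester group para to C6. The aryl group on C6 is the one substituent on the reacting atoms: C2, C4 and C9 carry two hydrogens each, and C5 carries one.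

The atoms C9, C5, O1, C4, C6 and C2 form an open chain whose two ends are the methylene carbons C9 and C2. At the transition state, these six reacting atoms form a ring with a chair shape.

In the same step, C5-O1 rises to a double bond and C4-C6 rises to a double bond. C9-C5 drops to a single bond and C6-C2 drops to a single bond.

The product is an aldehyde. C5 keeps its hydrogen and now holds O1 as its carbonyl oxygen. C9 and C2 are adjacent methylene groups in a chain that runs from C5 to C6. C6 is still an alkene carbon, with C4 now its terminal methylene partner. The benzene ring stays on C6, and the methyl ester group stays para to C6 on that ring.

This reaction's class has a card, which rests on 55 reactions of our own computing; each is, as drawn, a Claisen-type [3,3]-sigmatropic rearrangement of an allyl vinyl or allyl aryl ether, sulfide or amine, and has a path that joins its two ends; all of them are computed here along the path that passes through a chair-shaped saddle point, and start from a 5-substituted allyl vinyl ether. Energies are electronic energies at ωB97M-V/def2-TZVP//B3LYP-D3(BJ)/def2-SVP in the gas phase; a barrier counts from the minimum at the reactant end of the path. The card's median barrier is 30.3 kcal/mol, and eight of ten of its barriers lie between 26.8 kcal/mol and 32.8 kcal/mol. The card's test on itself: each member is left out in turn and given the median of the others; the mean absolute error is 1.9 kcal/mol, and 62% of the estimates lie within two kcal/mol. Left out in its turn, this reaction is given 30.4 kcal/mol. Computed for this reaction itself, the barrier is 29.1 kcal/mol. That lies inside the span of the card's middle eight tenths. The estimate missed by 1.3 kcal/mol, too high; that is smaller than the card's mean error of 1.9 kcal/mol. At the saddle point, for C9-C2 eight of ten of the card's reactions have 2.24 Å to 2.38 Å, the card estimates 2.33 Å, and the calculation gives 2.31 Å; for O1-C4 eight of ten of the card's reactions have 1.82 Å to 1.93 Å, the card estimates 1.90 Å, and the calculation gives 1.89 Å. The saddle point is central, judged by how far the bond changes have come.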